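The step to follow is `C#[C:9]/[N+:1]([O-:5])=[CH:7]\C>>C#[C:9][O:5]/[N:1]=[CH:7]/C`. On the left, N1 has three neighbours: C9 of the ethynyl group, the oxygen O5, and C7, joined to N1 by a double bond. N1 bears a formal positive charge and O5 a formal negative charge. C7 holds one hydrogen and a methyl group. On the right, the ethynyl group sits on O5, O5 sits on N1, and N1 is joined to C7 by a double bond; neither N1 nor O5 bears a formal charge. The ethynyl group has therefore passed from nitrogen to the neighbouring oxygen, and C9 is the atom that changes its partner. As drawn, O5-C9 forms and N1-C9 breaks. The drawings show O5-N1 as a single bond and C7-N1 as a double bond on both sides. Neither the carbon-carbon triple bond nor the methyl group on C7 holds a bond that changes. C9 is bonded to N1 on the left and to O5 on the right, and O5 is bonded to N1 on both sides, so O5, N1 and C9 make up a ring of three atoms at the transition state, with C7-N1 outside it.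

Energies are given in electronic energy at B3LYP-D3(BJ)/def2-SVP in the gas phase, unless something else is named, and a barrier is counted from the minimum at the reactant end of the path. The bond orders are of Wiberg's kind, in the IAO basis and the charges are IAO charges. The path has a single stage. Where does the transition state lie? The transition state comes at 46% of the stretch of the path in which the bonds change, and judged by how far the bond changes have come, the transition state is central. How high is the barrier? In the calculation, the climb comes out as a barrier of 49.3 kcal/mol in electronic energy above the minimum at the reactant end of the path at B3LYP-D3(BJ)/def2-SVP in the gas phase, next to a barrier of 47.0 kcal/mol in electronic energy above the minimum at the reactant end of the path at ωB97M-V/def2-TZVP//B3LYP-D3(BJ)/def2-SVP in the gas phase. At the saddle point, the atoms to look at are C9, O5 and N1. At 46% of the stretch of the path in which the bonds change the electronic energy at B3LYP-D3(BJ)/def2-SVP in the gas phase is 49.3 kcal/mol above the minimum at the reactant end of the path, with O5-C9 at 1.46 Å (bond order 0.74), N1-C9 at 1.52 Å (0.67). Where do C9, O5 and N1 stand on the far side of the barrier? At 99% of that stretch the energy is 15.9 kcal/mol, with O5-C9 at 1.33 Å (bond order 1.08), N1-C9 at 1.95 Å (0.05). At 99% of that stretch the path is not yet at its end: the energy there lies 26.1 kcal/mol above the minimum at the product end of the path. For the whole step, the calculation gives a reaction energy of -10.2 kcal/mol in electronic energy between the minima at the two ends of the path at B3LYP-D3(BJ)/def2-SVP in the gas phase.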